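`[CH:2]#[N+:8][NH-:4].CC(=O)N(C)[CH:1]=[CH2:7]`

The bonds to account for are C2-C1, N4-C7, C2-N8 and C1-C7, all to be traced on the reaction as drawn: `[CH:2]#[N+:8][NH-:4].CC(=O)N(C)[CH:1]=[CH2:7]>>CC(=O)N(C)[C@H:1]1[CH:2]=[N:8][NH:4][CH2:7]1`. The step drawn here, read from left to right, is a 1,3-dipolar cycloaddition of a nitrile imine to an alkene.

The nitrile imine `[CH:2]#[N+:8][NH-:4]` is a chain of three heavy atoms. C2 at one end carries a single hydrogen and is triple-bonded to N8, the middle atom, which bears the formal positive charge. N8 is singly bonded to N4 at the other end, and N4 carries one hydrogen and the formal negative charge. Neither end of the chain has any substituent beyond its hydrogen.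

The alkene `[CH2:7]=[CH:1]N(C)C(C)=O` has its double bond between C1 and C7. C7 is a plain methylene end. C1 carries one hydrogen and the amide nitrogen, and that nitrogen bears a methyl group and an acetyl group. The amide group takes no part in the bond changes as drawn.

C2 meets C1, the substituted carbon of the alkene, and C2-C1 forms. N4 meets the methylene end, and N4-C7 forms. C2-N8 drops to a double bond, and C1-C7 drops to a single bond.

The product `CC(=O)N(C)[C@H:1]1[CH:2]=[N:8][NH:4][CH2:7]1` holds a new five-membered ring of C1, C2, N8, N4 and C7, and both formal charges are gone. C1 is now a ring carbon with the amide nitrogen on it, drawn as a stereocentre of one configuration. N4 is a neutral ring nitrogen that keeps its hydrogen.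

On geometries from B3LYP-D3(BJ)/def2-SVP throughout: electronic energies in the gas phase, with barriers from the separated molecules. At M06-2X/def2-TZVP this step's barrier is 13.3 kcal/mol, at ωB97M-V/def2-TZVP 12.0 kcal/mol: a move by -1.3 kcal/mol. Among the 173 steps of its class computed alike the median move is -1.2 kcal/mol; between -1.7 kcal/mol and -0.7 kcal/mol lie eight of ten: this step lies inside that span. For a next step of this class computed alike: add the class's median to the barrier at M06-2X/def2-TZVP and allow for 0.5 kcal/mol: so near the sum came to the barrier at ωB97M-V/def2-TZVP in eight of ten or more of these steps. This step's own sum, 12.1 kcal/mol, misses its barrier at ωB97M-V/def2-TZVP by 0.1 kcal/mol: within the allowance.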